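What can be read off the drawing before anything else? The azide `COC(=O)[N:2]=[N+:8]=[N-:9]` carries an ester group on N2, and the alkene `[CH2:4]=[C:3](C)C` carries two methyl groups on C3 and none on C4. The reaction of the methyl member, as drawn, is `COC(=O)[N:2]=[N+:8]=[N-:9].C[C:3](C)=[CH2:4]>>COC(=O)[N:2]1[N:8]=[N:9][CH2:4][C:3]1(C)C`. N2-C3 forms and N9-C4 forms, and the product ring holds N2, N8, N9, C4 and C3. In the nitro member the alkene is `[CH2:4]=[C:3](C)[N+](=O)[O-]`: a nitro group stands on C3 in place of one methyl group, and the azide stays the same. The one change sits on C3, an atom that takes on a new bond.

What should that swap do? One would expect the ester group to drain electron density from the azide. The forecaster reasoned that two methyl groups should donate to the alkene and should stabilize positive character on C3. A nitro group on C3 would withdraw density from the alkene and would destabilize that positive character. The forecaster expected a poorer orbital match with the nitro alkene. The forecaster judged that dipolar contacts would hold the nitro complex more tightly and would raise the barrier counted from it. The forecaster concluded that the methyl member would have the lower barrier, and it guessed a size for the gap.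

What follows is electronic energy at ωB97M-V/def2-TZVP on geometries from B3LYP-D3(BJ)/def2-SVP in the gas phase, with each barrier counted from the complex of the two partners, wherever nothing else is named. The blind forecast that the methyl member would have the lower barrier holds: the barrier in electronic energy above the complex of the two partners at ωB97M-V/def2-TZVP//B3LYP-D3(BJ)/def2-SVP in the gas phase for the nitro member, 26.0 kcal/mol, is higher than that for the methyl member, 23.7 kcal/mol. As to the size of the gap, the blind forecast of 3.0 kcal/mol for the gap by which the methyl member would lie below the other, both barriers taken in electronic energy above the complex of the two partners at ωB97M-V/def2-TZVP//B3LYP-D3(BJ)/def2-SVP in the gas phase, came out 0.7 kcal/mol too large, which counts as a hit. In the calculation, the barrier in electronic energy above the complex of the two partners at ωB97M-V/def2-TZVP//B3LYP-D3(BJ)/def2-SVP in the gas phase of the nitro member lies 2.3 kcal/mol above that of the methyl member.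

What has to be known next is how each transition state looks. By bond order is meant the Wiberg bond order in the IAO basis, by charge the IAO charge, at B3LYP-D3(BJ)/def2-SVP. The transition state is early in both members. The bond to examine now is the one that ends on the changed atom. How far has N2-C3 come? N2-C3 has covered 26% of the way to its product bond order at the transition state of the methyl member, and N2-C3 has covered 31% of the way to its product bond order at the transition state of the nitro member.

What of the other new bond, N9-C4, and of the charges on N9 and C3? The two members are about the same in the share of its change in bond order that N9-C4 has made, the charge on N9 and the charge on C3, all at the transition state. That leaves the charges on the remaining reacting atoms. For the nitrogen that carries the ester group, the charge on N2 at the transition state of the nitro member, -0.22 e, is more positive than that at the transition state of the methyl member, -0.25 e. The methylene end of the alkene comes next: the methyl member shows a charge of -0.30 e on C4 at the transition state of the methyl member, and the nitro member shows a charge of -0.28 e on C4 at the transition state of the nitro member.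

Where does each step end? The reaction energy in electronic energy between the minima at the two ends of the path at ωB97M-V/def2-TZVP//B3LYP-D3(BJ)/def2-SVP in the gas phase for the methyl member, -27.9 kcal/mol, is lower than that for the nitro member, -23.8 kcal/mol.

Does the barrier hang on the method? The methyl member has a barrier for the methyl member of 18.6 kcal/mol in electronic energy above the complex of the two partners at B3LYP-D3(BJ)/def2-SVP in the gas phase. The nitro member has a barrier for the nitro member of 21.6 kcal/mol in electronic energy above the complex of the two partners at B3LYP-D3(BJ)/def2-SVP in the gas phase.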